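`C=C/[CH:4]=[N+:8](/C)[O-:7].C[C:2](C(=O)C(F)(F)F)=[CH2:6]`

Five atoms make the ring in which the bonds change: C4, N8 and O7 of one partner, C2 and C6 of the other. As drawn, the step reads `C=C/[CH:4]=[N+:8](/C)[O-:7].C[C:2](C(=O)C(F)(F)F)=[CH2:6]>>C=C[C@@H:4]1[N:8](C)[O:7][CH2:6][C@@:2]1(C)C(=O)C(F)(F)F`. As drawn, from left to right, this step is a 1,3-dipolar cycloaddition of a nitrone to an alkene.

Take nothing on trust and read the partners atom by atom. In `C=C/[CH:4]=[N+:8](/C)[O-:7]`, C4 carries a vinyl group and one hydrogen and is double-bonded to N8. N8 carries the positive charge and a methyl group, and O7, bonded to N8, carries the negative charge. In `C[C:2](C(=O)C(F)(F)F)=[CH2:6]`, C2 carries a methyl group and the trifluoroacetyl group and is double-bonded to C6, a methylene end. In `C=C[C@@H:4]1[N:8](C)[O:7][CH2:6][C@@:2]1(C)C(=O)C(F)(F)F`, C4 keeps its vinyl group, and C2 keeps its methyl and trifluoroacetyl groups.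

Two bonds form, C4-C2 and O7-C6. C4-N8 drops to a single bond, and C2-C6 drops to a single bond. N8-O7 is drawn single on both sides. The transition state in the calculation is endo, with the trifluoroacetyl group as reference, and s-cis at the carbonyl group on C2. The drawing names the atoms; it gives no timing and no height, and those are what a sceptic has to ask for.

Terms need fixing before any number is trusted. What follows is electronic energy at B3LYP-D3(BJ)/def2-SVP in the gas phase, with each barrier counted from the complex of the two partners, wherever nothing else is named. The bond orders are of Wiberg's kind, in the IAO basis and the charges are IAO charges.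

The atoms to watch are O7 and C6 on one side, C4 and C2 on the other. 2% of the way along the stretch of the path in which the bonds change, the electronic energy at B3LYP-D3(BJ)/def2-SVP in the gas phase lies 2.5 kcal/mol above the complex of the two partners; C4-C2 measures 3.01 Å (bond order 0.03), O7-C6 measures 2.35 Å (0.13).

Where on this stretch does the transition state lie? 48% of the stretch of the path in which the bonds change lies before the transition state. And how far along is it by the forming bonds themselves? The two forming bonds have made 46% of their change in bond order at the transition state, on average: by that measure (under 40% early, over 60% late) it is central; where it lies on the way, in per cent of the stretch, is another measure.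

How high is that point? The calculation puts it at an 11.3 kcal/mol barrier at B3LYP-D3(BJ)/def2-SVP in the gas phase, in electronic energy, above the complex of the two partners. Recounted, the climb comes out as a 12.4 kcal/mol barrier at ωB97M-V/def2-TZVP//B3LYP-D3(BJ)/def2-SVP in the gas phase, in electronic energy, above the complex of the two partners.

Do O7-C6 and C4-C2 change together, or one after the other? Along the path O7-C6 changes before C4-C2. At the transition state itself, O7-C6 is further along than C4-C2 at the transition state. Put in figures, O7-C6 is half changed at 36% of the stretch of the path in which the bonds change, and C4-C2 is half changed at 73% of that stretch. Along the path the bonds change in one stage.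

How do C4-C2 and O7-C6 stand at the close of the stretch? 99% of the way along the stretch of the path in which the bonds change, the electronic energy at B3LYP-D3(BJ)/def2-SVP in the gas phase lies 1.0 kcal/mol below the complex of the two partners; C4-C2 measures 1.71 Å (bond order 0.80), O7-C6 measures 1.45 Å (0.94). At 99% of that stretch the path is not yet at its end: the energy there lies 4.8 kcal/mol above the minimum at the product end of the path. The step has a reaction energy of -5.8 kcal/mol at B3LYP-D3(BJ)/def2-SVP in the gas phase, in electronic energy, between the minima at the two ends of the path. For steps much like this one the more reliable ωB97M-V/def2-TZVP puts the reaction energy about 10 kcal/mol lower than B3LYP-D3(BJ)/def2-SVP does, which would make it about -16 kcal/mol for this step.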